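The question: for the step `[OH+]=C(/[CH:3]=[CH:1]/C(F)(F)F)/[CH:6]=[CH:9]/C(F)(F)F>>OC1=[CH:6][C@H:9](C(F)(F)F)[C@@H:1](C(F)(F)F)[CH+:3]1`, which bonds between the labelled atoms are made and broken, and what does the calculation give for its barrier? As drawn, from left to right, this step is a Nazarov cyclisation. The one bond to be made joins C1 and C9, and C1-C9 is a new carbon-carbon bond between the two ends of the molecule. No bond breaks outright. C1-C3 drops to a single bond, and C6-C9 drops to a single bond. The reactant is an open-chain cation with one carbon at its centre. That carbon carries a double bond to an oxygen, and the oxygen bears a hydrogen and the formal positive charge. Two arms of the same constitution hang on the central carbon: one runs through C3 to C1, the other through C6 to C9. C3 and C6 are the inner carbons of the arms, each bonded to the central carbon and each bearing one hydrogen. C1 and C9 are the outer carbons, each bearing one hydrogen and one trifluoromethyl group. The product `OC1=[CH:6][C@H:9](C(F)(F)F)[C@@H:1](C(F)(F)F)[CH+:3]1` has a ring of five carbons, made up of the central carbon, C3, C1, C9 and C6. C1 and C9 are now saturated stereocentres, each with its hydrogen and its trifluoromethyl group. The oxygen is a hydroxyl group on the former central carbon, which is drawn with a double bond to C6, and the formal positive charge stands on C3, which bears one hydrogen. On geometries from B3LYP-D3(BJ)/def2-SVP throughout: electronic energies in the gas phase, with barriers from the reactant at its lowest located minimum. At B3LYP/def2-SVP this step's barrier is 24.4 kcal/mol, at B3LYP-D3(BJ)/def2-SVP 21.9 kcal/mol: a move by -2.5 kcal/mol. Over 73 steps of the class, computed alike, that change has a median of -1.5 kcal/mol; its middle eight tenths run from -2.3 kcal/mol to -0.6 kcal/mol: this step lies under the lower end of that span. For a next step of this class computed alike: add the class's median to the barrier at B3LYP/def2-SVP and allow for 0.9 kcal/mol: in eight of ten or more of these steps the sum lay that near the barrier at B3LYP-D3(BJ)/def2-SVP. For this step the sum did not come within the allowance: 22.9 kcal/mol, 1.0 kcal/mol from its barrier at B3LYP-D3(BJ)/def2-SVP; with nothing added the two barriers lie 2.5 kcal/mol apart; this step is itself among the 73 steps counted.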